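`C[C:9](C)=[N:4][C:2](=O)[NH:7]C`

The atoms at which bonds change in this rearrangement make a ring of four: C9, N4, C2 and N7. In the reactant `C[C:9](C)=[N:4][C:2](=O)[NH:7]C`, three of the four ring edges are already bonds. C9 is doubly bonded to N4 and carries two methyl groups; N4 is singly bonded to the carbonyl carbon C2; and C2 holds the methylamino nitrogen N7. The fourth edge, between N7 and C9, is open. In the product `C[C:9](C)([N:4]=[C:2]=O)[NH:7]C`, the methylamino group stands on C9, and N4, C2 and the oxygen make up an isocyanate group. The whole change is written as `C[C:9](C)=[N:4][C:2](=O)[NH:7]C>>C[C:9](C)([N:4]=[C:2]=O)[NH:7]C`.

Read off the drawn structures, four bonds are involved. C9-N7 forms. N7-C2 breaks. C9-N4 drops to a single bond, and N4-C2 rises to a double bond. The methylamino group thus moves from one carbon to the other across the ring, while N4 stays attached to both carbons throughout.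

Three questions are left open by the drawings. How high is the barrier for a shift through a four-membered ring? Where along the path does the transition state lie? And at what stage of the path does each of the two bonds to N7 change?

Two conventions are needed for what comes next. For the bonding, by bond order is meant the Wiberg bond order in the IAO basis, by charge the IAO charge. For the energies, unless something else is named, an energy here is an electronic energy at B3LYP-D3(BJ)/def2-SVP in the gas phase, and a barrier is counted from the minimum at the reactant end of the path.

The place to begin is the reactant end of the stretch, with attention to the open edge of the ring and to the bond that still holds N7 on the carbonyl carbon. The calculation gives the following state of the molecule: 1% into the stretch of the path in which the bonds change, the electronic energy at B3LYP-D3(BJ)/def2-SVP in the gas phase stands at 21.3 kcal/mol above the minimum at the reactant end of the path; C9-N7 is 2.58 Å long (bond order 0.03), N7-C2 is 1.40 Å long (1.09).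

As to the course of the path as a whole, the path runs in one stage. On the location of its top, the transition state lies at 52% of the stretch of the path in which the bonds change, and judged by how far the bond changes have come, the transition state is early.

The two bonds to N7 can each be placed on the same scale. According to the calculation, C9-N7 is half changed at 56% of the stretch of the path in which the bonds change, and N7-C2 is half changed at 71% of that stretch.

Beyond the top of the path, the thing to look at is again N7 and its two carbon neighbours, now with the question of how each contact stands on the product side. There the calculation finds that 75% into the stretch of the path in which the bonds change, the electronic energy at B3LYP-D3(BJ)/def2-SVP in the gas phase stands at 35.3 kcal/mol above the minimum at the reactant end of the path; C9-N7 is 1.60 Å long (bond order 0.85), N7-C2 is 1.70 Å long (0.56).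

The height of the path remains. For the geometry's own method the calculation gives a 45.0 kcal/mol barrier in electronic energy above the minimum at the reactant end of the path at B3LYP-D3(BJ)/def2-SVP in the gas phase. A single-point evaluation on the same geometries gives a 44.8 kcal/mol barrier in electronic energy above the minimum at the reactant end of the path at ωB97M-V/def2-TZVP//B3LYP-D3(BJ)/def2-SVP in the gas phase.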